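`c1coc(/[N:8]=[CH:5]/[C:6]2=[C:7]([CH3:1])CCC2)c1`

A furan ring sits on the imine nitrogen N8, and a methyl carbon, C1, sits on C7 of a five-membered carbocycle, whose neighbouring ring atom C6 bears the imine carbon C5: `c1coc(/[N:8]=[CH:5]/[C:6]2=[C:7]([CH3:1])CCC2)c1>>c1coc([NH:8]/[CH:5]=[C:6]2/CCC[C:7]2=[CH2:1])c1`.

As drawn, from left to right, this step is a [1,5] sigmatropic shift of hydrogen from a methyl group, cis to the imine carbon and facing the lone pair of nitrogen, to the nitrogen of a 1-azadiene, giving a dienamine.

What stands on each side? The left side is one molecule, `[CH3:1][C:7]1=[C:6](/[CH:5]=[N:8]/c2ccco2)CCC1`: an imine joined through C5 to a cyclopentene ring, with the ring double bond between C6 and C7. The right side is one molecule too, `[CH2:1]=[C:7]1CCC/[C:6]1=[CH:5]/[NH:8]c1ccco1`, an isomer of the first. Its nitrogen N8 is an amine nitrogen bearing the former H1, and its five-membered ring has both double bonds outside the ring.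

Which bonds are new, and which are gone? H1-C1 breaks and H1-N8 forms. Along the chain N8, C5, C6, C7, C1 the drawing has two double bonds on each side, in different places. C5-N8 drops to a single bond, and C6-C5 rises to a double bond. C7-C6 drops to a single bond, and C1-C7 rises to a double bond.

What do the reacting atoms carry at the two ends? C1 is a methyl carbon on the left and a methylene end on the right. N8 bears the furan ring through the carbon next to the furan oxygen. C6 and C7 are adjacent ring atoms on both sides.

Energies, geometries and harmonic frequencies alike come from B3LYP-D3(BJ)/def2-SVP, gas phase; both reaction energies are taken between the reactant and the product, each at its lowest located minimum, the reactant side's energy being taken off the product side's; in this class one molecule becomes another; each species counts as an ideal gas at 1 atm, 298.15 K; what is called the entropy term is minus the temperature times the change of entropy: plus where entropy is lost, minus where it is gained.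

This step's reaction energy is 10.9 kcal/mol in electronic energy and 11.5 kcal/mol in free energy: a correction of +0.6 kcal/mol.

By itself the entropy term is +0.1 kcal/mol: no molecule is gained or lost, so almost none of the free motion becomes vibration, or vibration free motion; beside the entropy term stands +0.5 kcal/mol of zero-point energy and thermal enthalpy.

Whatever the class, over 17,607 computed steps in which one molecule becomes another, the largest with 26 non-hydrogen atoms, the corrections centre on a median of +0.1 kcal/mol, with four in five between -1.6 kcal/mol and +3.1 kcal/mol; for any such step of a class not counted here the rule by the count of molecules lets the electronic reaction energy stand as the estimate; margin 3.0 kcal/mol.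

Narrowed to this class (193 counted steps) the median correction is +1.1 kcal/mol and four in five fall between +0.3 kcal/mol and +1.9 kcal/mol; this step's own correction lies inside that range.

For a further step of the class: add 1.1 kcal/mol to its electronic reaction energy to obtain the one in free energy; margin 0.8 kcal/mol (how far that range reaches from its median: at least four in five of the counted steps stay within that margin); both margins are on the correction between the two kinds of energy, neither on the level's own error; the class's margin, 0.8 kcal/mol, is more than half of its median correction's 1.1 kcal/mol: the class's rule tells the sign of the correction rather than its size.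

On this step the rule by the count of molecules adds nothing: 10.9 kcal/mol against 11.5 kcal/mol computed, 0.6 kcal/mol apart, inside the count's margin of 3.0 kcal/mol.

By the class's median, 10.9 kcal/mol plus 1.1 kcal/mol, the estimate for this step is 12.0 kcal/mol: a gap of 0.5 kcal/mol to the computed 11.5 kcal/mol, inside the class's margin of 0.8 kcal/mol; the nearer estimate is the class's.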